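Question: for the step `C/[N:1]=[CH:3]\OC=O>>C[NH:1][C-:3]=[O+]C=O`, how high is the barrier, how long are the two changing bonds to hydrogen at the saddle point, and where along the path does that saddle point lie?

The forecaster thought at once of a hydrogen shift between neighbouring atoms, leading to a carbene carbon. As drawn, `C/[N:1]=[CH:3]\OC=O` carries H3 on C3, which is doubly bonded to N1 and singly bonded to the oxygen of the formyloxy group; N1 bears a methyl group. In `C[NH:1][C-:3]=[O+]C=O` the hydrogen sits on N1. The N1-H3 bond forms and the C3-H3 bond breaks, and the reacting atoms make a ring of three atoms at the transition state.

The forecaster reasoned that the product, though helped by the nitrogen lone pair and more weakly by the neighbouring oxygen, would still lie above the closed-shell starting compound. It reasoned that the barrier would have to carry this whole energy difference, and that the cost of pushing a hydrogen through the three-membered ring would come on top of it. The methyl group on nitrogen was expected to help the emerging carbene centre, while the formyl carbonyl was thought to weaken the help from oxygen. The forecaster concluded that the transition state should look like the product, since the step was expected to cost so much energy. The hydrogen would then have made the greater part of its journey. The bond from carbon to hydrogen should accordingly be clearly stretched, and the bond from nitrogen to hydrogen should be only somewhat longer than in an amine.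

Now the calculation, geometry before energy. The optimised reactant has C3-H3 at 1.09 Å at the reactant end of the path, and the saddle point has C3-H3 at 1.29 Å at the transition state. For this breaking bond, the forecast of 1.40 Å for C3-H3 came out 0.11 Å too long, which counts as a hit. The optimised saddle point places N1-H3 at 1.27 Å, on the way to N1-H3 at 1.01 Å at the product end of the path. The blind forecast of 1.27 Å for N1-H3 at the transition state came out exactly right, which counts as a hit. The saddle point is marked by a single imaginary frequency of 1795i cm-1, and N1-H3 makes up 66% of the stretching of the two forming and breaking bonds in the imaginary mode.

The energies need a convention: barriers are counted from the minimum at the reactant end of the path; unless something else is named they are given in electronic energy, in the gas phase, at ωB97M-V/def2-TZVP//B3LYP-D3(BJ)/def2-SVP. With two other functionals the climb comes out as a barrier of 76.0 kcal/mol in electronic energy above the minimum at the reactant end of the path at B3LYP-D3(BJ)/def2-SVP in the gas phase and as a barrier of 75.4 kcal/mol in electronic energy above the minimum at the reactant end of the path at M06-2X/def2-TZVP//B3LYP-D3(BJ)/def2-SVP in the gas phase. The reference value is a barrier of 73.9 kcal/mol in electronic energy above the minimum at the reactant end of the path at ωB97M-V/def2-TZVP//B3LYP-D3(BJ)/def2-SVP in the gas phase. On the height of the climb, the blind forecast of 70.0 kcal/mol for the barrier in electronic energy above the minimum at the reactant end of the path at ωB97M-V/def2-TZVP//B3LYP-D3(BJ)/def2-SVP in the gas phase came out 3.9 kcal/mol too low.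

What remains is the place of the saddle point on the path; here by bond order is meant the Wiberg bond order in the IAO basis, by charge the IAO charge, at B3LYP-D3(BJ)/def2-SVP. In the computed structure, N1-H3 stands at 43% of its change in bond order at the transition state, and C3-H3 stands at 48% of its change in bond order. In the calculation, on average the two forming and breaking bonds stand at 46% of their change in bond order. As to where the saddle point lies, the blind forecast that the transition state would be late does not hold: this is a central transition state.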